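The reactant `FC(F)(F)[C@H:6]([CH2:3][CH:2]=[CH2:7])[C:1](c1ccccc1)=[CH2:8]` is an open chain of six carbons, C7, C2, C3, C6, C1 and C8, with a double bond at each end of the chain. C7 and C8 are the two methylene ends. C2 carries one hydrogen and C3 is a methylene group. C6, at the centre of the chain together with C3, bears a hydrogen and the trifluoromethyl group. C1 bears the phenyl group and is doubly bonded to C8. The drawn product `FC(F)(F)/[CH:6]=[C:1](/c1ccccc1)[CH2:8][CH2:7][CH:2]=[CH2:3]` keeps every substituent on its carbon but joins the chain differently. C7-C8 forms and C3-C6 breaks. C2-C3 rises to a double bond and C6-C1 rises to a double bond, while C7-C2 and C1-C8 each drop to a single bond. The trifluoromethyl group and the phenyl group therefore end up on the two carbons of one alkene, and C2 and C3 form a new terminal alkene. At the transition state the reacting atoms form a ring of six atoms in a boat shape.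

The step drawn here, read from left to right, is a Cope rearrangement.

From the structures one would expect the phenyl group on C1 to conjugate with partial radical character at that carbon. The forecaster reasoned that this should favour a compact arrangement in which C7-C8 would change before C3-C6. The trifluoromethyl group on C6 was thought to do nothing to lower the barrier. A boat was expected to cost more than a chair, and the forecaster judged that the phenyl group would offset part of that cost. The new double bond between C6 and C1 would be trisubstituted and conjugated with the phenyl ring. The forecaster expected the product to be somewhat more stable than the reactant for that reason, and it reasoned that this would keep the transition state near the middle of the path. It expected one transition state and no intermediate between the two ends.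

The drawing alone cannot say how high the path climbs, where its highest point lies, or how the changes in the bonds relate to one another. Those are questions for the calculation, and two conventions apply to everything that comes next. Barriers are counted from the minimum at the reactant end of the path; unless something else is named they are given in electronic energy, in the gas phase, at B3LYP-D3(BJ)/def2-SVP. In the same way, by bond order is meant the Wiberg bond order in the IAO basis.

The molecule offers two distances to look at along the stretch in which the bonds change: the gap between C7 and C8, and the bond between C3 and C6. At 4% of the stretch of the path in which the bonds change the electronic energy at B3LYP-D3(BJ)/def2-SVP in the gas phase is 15.9 kcal/mol above the minimum at the reactant end of the path, with C7-C8 at 2.63 Å (bond order 0.04), C3-C6 at 1.66 Å (0.90).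

The same two distances can be read again further along the stretch, where the ring of six atoms stands at the top of its climb. At 51% of that stretch the energy is 36.6 kcal/mol, with C7-C8 at 2.19 Å (bond order 0.40), C3-C6 at 2.20 Å (0.42).

At 51% of that stretch the path is not yet at its end: the energy there lies 36.6 kcal/mol above the minimum at the product end of the path. The step has a reaction energy of 0.0 kcal/mol in electronic energy between the minima at the two ends of the path at B3LYP-D3(BJ)/def2-SVP in the gas phase.

Where, then, does the saddle point sit? The transition state lies at 52% of the stretch of the path in which the bonds change. The blind forecast that the transition state would be central holds: judged by how far the bond changes have come, the transition state is central.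

How high is that saddle point? The step has a barrier in electronic energy above the minimum at the reactant end of the path at B3LYP-D3(BJ)/def2-SVP in the gas phase that comes to 36.6 kcal/mol. Beside it stands a barrier in electronic energy above the minimum at the reactant end of the path at ωB97M-V/def2-TZVP//B3LYP-D3(BJ)/def2-SVP in the gas phase that comes to 44.2 kcal/mol. The blind forecast of 37.0 kcal/mol for the barrier in electronic energy above the minimum at the reactant end of the path at B3LYP-D3(BJ)/def2-SVP in the gas phase lies 0.4 kcal/mol over the calculated value and counts as a hit.

Do the two bonds change together or one after the other? C7-C8 reaches half of its change at 57% of the stretch of the path in which the bonds change, and C3-C6 reaches half of its change at 46% of that stretch. The blind forecast that C7-C8 would change before C3-C6 along the path has the numbers leaning against it: they put C3-C6 ahead, though not by enough on every measure for a firm call.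

As for the form of the path as a whole, the forecast that the path would run in one stage holds: along the path the bonds change in one stage.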